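`CC(C)/[N:1]=[C:7](\C)[N-:8][N+:6]#[C:4]c1ccc(Cl)cc1`

Look at C4-N1, the one bond to be made, and at N8-C7, C4-N6 and C7-N1, whose drawn order has to change, in this reaction: `CC(C)/[N:1]=[C:7](\C)[N-:8][N+:6]#[C:4]c1ccc(Cl)cc1>>CC(C)[n:1]1[c:7](C)[n:8][n:6][c:4]1-c1ccc(Cl)cc1`. The step drawn here, read from left to right, is a ring closure of an N-imidoyl nitrile imine to a 4H-1,2,4-triazole.

What do you have on the left? You have an open chain of five atoms, N1, C7, N8, N6 and C4, and the molecule is neutral overall while carrying two formal charges. N8 bears the minus charge and N6 the plus charge. Start at one end of the chain. N1 carries an isopropyl group and is joined to C7 by a double bond. C7 carries a methyl group and is joined to N8 by a single bond. N8 is bonded to N6, and N6 is joined to C4 by a triple bond. C4, at the other end, carries a para-chlorophenyl group.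

Which atoms have to meet? N1 and C4 are the two ends of the chain, so a bond between them closes a ring.

And what is new on the right? The new bond C4-N1 closes a five-membered ring, and the product has no formal charges. Drawn with localised bonds, N8-C7 rises to a double bond, C4-N6 falls from a triple to a double bond, and C7-N1 drops to a single bond. N1 now bears its isopropyl group and two ring bonds, and C4 bears the para-chlorophenyl group and its bond to N1 as well as its bond to N6.

Both barriers start from the reactant at its lowest located minimum; B3LYP-D3(BJ)/def2-SVP is the level of geometries, harmonic frequencies and energies alike; the gas is ideal, 1 atm, 298.15 K; in this class one molecule passes through the saddle point. To the electronic barrier are added the changes in zero-point energy and thermal enthalpy and the entropy term, which is minus the temperature times the change in entropy. The correction of +1.4 kcal/mol carries this step's electronic barrier, 4.3 kcal/mol, to the barrier in free energy, 5.7 kcal/mol. Four in five of 65 counted steps of the class show a correction from 0.0 kcal/mol to +1.2 kcal/mol, median +0.6 kcal/mol; this step's correction lies over that range. Adding 0.6 kcal/mol to the electronic barrier of each of these steps gave the one in free energy to within 0.6 kcal/mol in at least four cases in five: the margin to keep. This step's own sum, 4.9 kcal/mol, misses the computed 5.7 kcal/mol by 0.8 kcal/mol: outside the margin.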